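Which bonds have to be made and which broken in `CC(C)Cc1ccc[c:8]([N+:4]#[C-:3])c1>>CC(C)Cc1ccc[c:8]([C:3]#[N:4])c1`?

As drawn, from left to right, this step is a rearrangement of an isocyanide to a nitrile.

One bond forms, C8-C3, and one bond breaks, C8-N4. Now let us take the reactant piece by piece and see where those atoms stand. Its frame is a benzene ring of six carbon atoms. Four of these carbons carry a hydrogen each, and two carry a substituent.

One of the two substituted ring carbons is C8. Its three neighbours are two ring carbons and N4. N4 is joined by a triple bond to C3, the terminal atom of the group, and C3 has N4 as its single neighbour. As drawn, N4 bears a formal positive charge and C3 a formal negative charge, on adjacent atoms, and the molecule as a whole is neutral.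

The other substituent is an isobutyl group: a methylene carbon attached to the ring, then a methine carbon carrying two methyl groups. One ring carbon with its hydrogen stands between C8 and the carbon bearing the isobutyl group, so the two substituents are meta to each other. The isobutyl group and the four ring hydrogens are drawn identically on both sides of the arrow, and N4 and C3 are joined by a triple bond on both sides as well.

What is new in the product is the link from the ring to C3: C8 now bears C3, C3 bears C8 and its triple bond to N4, and N4 is the terminal atom, bonded to C3 alone. This is a cyano group, and the molecule is drawn with formal charges on none of its atoms.

In this class one molecule passes through the saddle point; level, geometries and harmonic frequencies: B3LYP-D3(BJ)/def2-SVP; an ideal gas, 298.15 K, 1 atm; barriers count from the reactant at its lowest located minimum. The Gibbs free energy of activation is the electronic barrier plus the changes in zero-point energy and thermal enthalpy, plus the entropy term, which is minus the temperature times the change in entropy. A correction of -1.4 kcal/mol leads from 42.1 kcal/mol in electronic energy to 40.7 kcal/mol in free energy. 192 reactions counted for the class: a median correction of -1.5 kcal/mol, four in five between -1.9 kcal/mol and -1.3 kcal/mol; here it lies inside that range. Among these reactions a correction of -1.5 kcal/mol brought the electronic barrier to the one in free energy, within a margin of 0.4 kcal/mol, in at least four cases in five. Here: 42.1 kcal/mol less 1.5 kcal/mol leaves 40.6 kcal/mol, against 40.7 kcal/mol computed: 0.1 kcal/mol apart, inside the margin.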